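`[BH3-:5][NH3+:1].CC(C)(C)[C:2](C(F)(F)F)=[O:6]>>[BH2:5][NH2:1].CC(C)(C)[C@@H:2](C(F)(F)F)[OH:6]`

`[BH3-:5][NH3+:1].COc1cccc([C:2](C(F)(F)F)=[O:6])c1>>[BH2:5][NH2:1].COc1cccc([C@@H:2](C(F)(F)F)[OH:6])c1`

The pair shown is made of two reactions of a single class: from left to right as drawn, a transfer of two hydrogens from an amine borane to a carbonyl group each time.

The tert-butyl member and the 3-methoxyphenyl member start from the same amine borane, in which B5 carries H5 and N1 carries H1. B5 is drawn with a formal negative charge and N1 with a formal positive charge. In both members, the other molecule on the left-hand side is a ketone whose carbonyl carbon C2 bears a trifluoromethyl group and is doubly bonded to O6. The right-hand side of each reaction holds two neutral molecules. One is the boron-nitrogen molecule, in which B5 and N1 each carry two hydrogens. The other is the alcohol, with C2 drawn as a stereocentre in one configuration.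

Two bonds on the right-hand side are absent from the left-hand side: H5-C2 forms and H1-O6 forms. Two bonds of the left-hand side are gone: B5-H5 breaks and H1-N1 breaks. C2-O6 drops to a single bond.

The one group that changes between the members is the group on C2. It is bonded directly to C2, an atom whose bonds change, on the left-hand side and on the right-hand side alike. In the tert-butyl member, the carbon attached to C2 carries three methyl groups. In the 3-methoxyphenyl member, a ring carbon is attached to C2, and the methoxy group stands further off, at the meta position of that ring.

Two reaction energies within 1.0 kcal/mol of each other are too close to call; otherwise the more negative one is named as the lower; in the solvent model no structure is relaxed again: reactants and products stand as optimised in the gas phase; the four reaction energies are electronic energies, computed at B3LYP-D3(BJ)/def2-SVP; for both members the reaction energy is taken between the separate, relaxed molecules of the two sides, right-hand side less left-hand side.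

The tert-butyl member's reaction energy in the gas phase amounts to -26.5 kcal/mol, the 3-methoxyphenyl member's to -23.2 kcal/mol, so that the tert-butyl member lies 3.3 kcal/mol lower.

For the reaction energy in a conductor-like polarizable continuum model of acetonitrile the calculation returns -16.2 kcal/mol for the tert-butyl member and -14.1 kcal/mol for the 3-methoxyphenyl member: a difference of 2.1 kcal/mol, and the tert-butyl member lies lower.

The difference, the 3-methoxyphenyl member's reaction energy less the tert-butyl member's, is itself a reaction energy: that of a formal exchange, the 3-methoxyphenyl member's reaction run forwards and the tert-butyl member's run backwards.

On going from the gas phase to the conductor-like model of acetonitrile the reaction energy of the tert-butyl member shifts by +10.3 kcal/mol, the one of the 3-methoxyphenyl member by +9.1 kcal/mol; the difference was +3.3 kcal/mol and becomes +2.1 kcal/mol: a change of 1.2 kcal/mol.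

In this class, where 271 pairs of 249 reactions are counted, the median shift of a reaction energy is 10.4 kcal/mol in size, the median change of a difference 0.6 kcal/mol; eight in ten differences change by 1.3 kcal/mol or less; a lower member can be named in the gas phase in 198 pairs: in the conductor-like model of acetonitrile the same member is lower in 183, the other in 1, and the call is too close in 14; this pair is part of that count.

On a further pair from this class, the difference in the gas phase is kept as the estimate in the conductor-like model of acetonitrile, with 1.3 kcal/mol either way covering eight cases out of ten; the ranking is kept in 183 of 198 ranked pairs; the 0.6 kcal/mol of a difference compares with 10.4 kcal/mol for a reaction energy on its own: at least double; agreement between the two settings is counted; the accuracy of the continuum model is a separate matter.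

The rule, applied to this pair, misses by 1.2 kcal/mol, within the 1.3 kcal/mol allowed; in the gas phase as in the conductor-like model of acetonitrile, the lower reaction energy belongs to the tert-butyl member.

How often such an estimate holds was counted on some computed cases of the class; for further cases it may hold less often.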